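A: Begin with the drawings. The 2-aminopropan-2-yl member is `CC(C)(N)[C:9]1(C)[O:1][NH:6]1` and the carbamoylmethyl member is `C[C:9]1(CC(N)=O)[O:1][NH:6]1`. Each is a ring of three atoms, C9, O1 and N6, and C9 bears a methyl group in both.

B: And the one change?

A: It is the other group on C9. In one member C9 is joined to a carbon that bears two methyl groups and an amino group. In the other, C9 is joined to a methylene, with the amide carbonyl one bond further out.

B: C9 is a reacting atom, then. Which bonds are touched?

A: C9-O1 breaks. C9-N6 rises to a double bond. The drawn products, `C/C(=[NH+]/[O-])C(C)(C)N` and `C/C(CC(N)=O)=[NH+]/[O-]`, put a formal positive charge on nitrogen and a formal negative charge on oxygen.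

B: What would somebody say from the structures alone?

A: The forecaster reasoned that positive character would build at the ring carbon while the oxygen turned negative. It reasoned that the fully substituted carbon would push electron density toward that carbon. The forecaster also thought that the size of this group would lift the closed ring in energy. The amino hydrogens, it thought, could turn toward the oxygen as that atom became negative. The amide carbonyl was expected to pull density away through the chain, and its hydrogens should reach the oxygen only through a longer loop. The forecaster therefore expected the 2-aminopropan-2-yl member to open more easily, by a moderate margin.

B: State the convention, then the outcome.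

A: Here energies are given in electronic energy at ωB97M-V/def2-TZVP//B3LYP-D3(BJ)/def2-SVP in the gas phase, unless something else is named, and a barrier is counted from the minimum at the reactant end of the path. On which member opens with what barrier, the blind forecast that the 2-aminopropan-2-yl member would have the lower barrier does not hold: the barrier in electronic energy above the minimum at the reactant end of the path at ωB97M-V/def2-TZVP//B3LYP-D3(BJ)/def2-SVP in the gas phase for the carbamoylmethyl member, 40.0 kcal/mol, is lower than that for the 2-aminopropan-2-yl member, 41.2 kcal/mol.

B: How wide is the gap?

A: From one member to the other, the barrier in electronic energy above the minimum at the reactant end of the path at ωB97M-V/def2-TZVP//B3LYP-D3(BJ)/def2-SVP in the gas phase of the carbamoylmethyl member lies 1.2 kcal/mol below that of the 2-aminopropan-2-yl member. The blind forecast of 3.0 kcal/mol for the gap by which the 2-aminopropan-2-yl member would lie below the other, both barriers taken in electronic energy above the minimum at the reactant end of the path at ωB97M-V/def2-TZVP//B3LYP-D3(BJ)/def2-SVP in the gas phase, came out 4.2 kcal/mol too large.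

B: Now the saddle points. The breaking bond sits on the varied carbon.

A: A word on the measure: the bond orders are of Wiberg's kind, in the IAO basis, at B3LYP-D3(BJ)/def2-SVP. In the calculation the transition state is late in both members. For the breaking bond, the share of its change in bond order that C9-O1 has made at the transition state of the carbamoylmethyl member, 84%, is smaller than that at the transition state of the 2-aminopropan-2-yl member, 90%.

B: Where does each opening end?

A: At the far end of the path, the reaction energy in electronic energy between the minima at the two ends of the path at ωB97M-V/def2-TZVP//B3LYP-D3(BJ)/def2-SVP in the gas phase for the 2-aminopropan-2-yl member, -5.1 kcal/mol, is higher than that for the carbamoylmethyl member, -7.9 kcal/mol.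

B: And at the level of the geometries themselves?

A: There the calculation gives a barrier for the 2-aminopropan-2-yl member of 37.8 kcal/mol in electronic energy above the minimum at the reactant end of the path at B3LYP-D3(BJ)/def2-SVP in the gas phase. Beside it stands a barrier for the carbamoylmethyl member of 36.7 kcal/mol in electronic energy above the minimum at the reactant end of the path at B3LYP-D3(BJ)/def2-SVP in the gas phase.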